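`C[N-:6][N+:1]#[C:5]C(F)(F)F.C[C:8]#[CH:9]>>C[n:6]1[n:1][c:5](C(F)(F)F)[cH:9][c:8]1C`

`C[N-:6][N+:1]#[C:5]c1ccc(F)cc1.C[C:8]#[CH:9]>>C[n:6]1[n:1][c:5](-c2ccc(F)cc2)[cH:9][c:8]1C`

Each of the two reactions drawn here, read from left to right, is a 1,3-dipolar cycloaddition of a nitrile imine to an alkyne.

The trifluoromethyl member and the 4-fluorophenyl member share the same alkyne, propyne, in which C8 carries a methyl group and the terminal C9 carries a hydrogen. They also share the same reacting chain in the nitrile imine: C5 is joined to N1 by a triple bond, N1 bears the formal positive charge, and N6 bears the formal negative charge and a methyl group. In both reactions two bonds form, C5-C9 and N6-C8, and no bond breaks as drawn. The atoms of C5-N1, C9-C8 and N1-N6 stay bonded to each other, and the new bonds close a ring of five atoms. One group differs, the substituent on C5, and it sits directly on an atom that gains a bond. In the trifluoromethyl member, C5 bears a carbon with three fluorine atoms. In the 4-fluorophenyl member, C5 bears a benzene ring through one ring carbon, with fluorine at the para position to that carbon. Each product is a pyrazole with methyl groups on N6 and C8, a hydrogen on C9 and the varied group on C5: `Cc1cc(C(F)(F)F)nn1C` from the trifluoromethyl member and `Cc1cc(-c2ccc(F)cc2)nn1C` from the 4-fluorophenyl member.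

A gap is called only where it is larger than 1.0 kcal/mol; for either member a barrier is the height above the separated molecules; the energies at both levels rest on the geometries optimised at B3LYP-D3(BJ)/def2-SVP; the barriers are given in electronic energy, in the gas phase.

The trifluoromethyl member's barrier stands at 3.9 kcal/mol and the 4-fluorophenyl member's at 5.3 kcal/mol at B3LYP-D3(BJ)/def2-SVP: the trifluoromethyl member has the lower barrier, by 1.4 kcal/mol.

At ωB97M-V/def2-TZVP one finds a barrier of 8.7 kcal/mol for the trifluoromethyl member and of 9.3 kcal/mol for the 4-fluorophenyl member: the two lie 0.6 kcal/mol apart, too close to call.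

The barriers move by +4.8 kcal/mol for the trifluoromethyl member and by +4.0 kcal/mol for the 4-fluorophenyl member between B3LYP-D3(BJ)/def2-SVP and ωB97M-V/def2-TZVP; with its sign, as the 4-fluorophenyl member's barrier less the trifluoromethyl member's, the gap reads +1.4 kcal/mol and then +0.6 kcal/mol: a move of 0.8 kcal/mol.

Over 35 counted pairs, made of 56 reactions of this class, the median size of a barrier's move is 3.5 kcal/mol, that of a gap's move 0.3 kcal/mol; 0.9 kcal/mol or less is the move of eight gaps in ten; among the 20 pairs with a called gap at B3LYP-D3(BJ)/def2-SVP the order is the same at ωB97M-V/def2-TZVP for 17, the other way round for none and too close to call for 3; this pair is among those counted.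

When a further pair of the class is taken up, the gap at ωB97M-V/def2-TZVP is usually found within 0.9 kcal/mol of the gap at B3LYP-D3(BJ)/def2-SVP; a single barrier is another matter: its median move, 3.5 kcal/mol, is at least twice the gap's, 0.3 kcal/mol; what is counted is what the change of level does to a pair's gap, not the error of either level.

The gap of this pair moves by 0.8 kcal/mol, which lies within the 0.9 kcal/mol that covers eight cases of ten; the trifluoromethyl member has the lower barrier at B3LYP-D3(BJ)/def2-SVP; at ωB97M-V/def2-TZVP the two are too close to call.

How often such an estimate holds was counted on some computed cases of the class; for further cases it may hold less often.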